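`c1ccc(C[C:3](=[O:7])[N-:5][N+:4]#[C:1]c2ccccc2)cc1`

A phenyl ring sits on C1, and a benzyl group, a methylene carbon carrying a second phenyl ring, sits on C3, in the reaction `c1ccc(C[C:3](=[O:7])[N-:5][N+:4]#[C:1]c2ccccc2)cc1>>c1ccc(C[c:3]2[o:7][c:1](-c3ccccc3)[n:4][n:5]2)cc1`. The reactant is a single open chain that runs through five atoms: C1, N4, N5, C3 and O7. C1 is triply bonded to N4, and N4 carries a formal plus charge. N4 is singly bonded to N5, and N5 carries a formal minus charge, which leaves the molecule neutral overall. N5 is joined to C3, the carbon of a carbonyl group whose oxygen is O7. The two ends of the chain are the reacting atoms: besides N4, C1 bears the phenyl ring alone, and O7 bears C3 alone. In this step O7 joins C1, and the new bond C1-O7 closes the chain on itself. C3-O7 drops to a single bond, C1-N4 drops from a triple to a double bond, and N5-C3 rises to a double bond. The formal charges on N4 and N5 are gone. What is new in the product is a five-membered ring of two carbons, two nitrogens and one oxygen, and the molecule holds the same atoms as the reactant. O7 is now bonded to both C1 and C3. We have computed 36 reactions of this reaction's class ourselves and counted them into a card (the numbers of one class's reactions, counted together); as drawn, each of them is a ring closure of an N-acyl nitrile imine to a 1,3,4-oxadiazole; they all start from a nitrile imine with a carbon-bound group on the nitrile carbon and an acyl, methoxycarbonyl, dimethylcarbamoyl or (methylthio)carbonyl group on the end nitrogen. At ωB97M-V/def2-TZVP//B3LYP-D3(BJ)/def2-SVP in the gas phase, all energies are electronic; a barrier counts from the minimum at the reactant end of the path. The card's barriers have a median of 5.1 kcal/mol; eight of ten lie between 4.8 kcal/mol and 5.7 kcal/mol. The card checks itself: one member is left out and estimated by the median of the rest, and so each in turn; the mean miss is 0.4 kcal/mol, and 100% of the members are met within two kcal/mol. Estimated from the other members alone, this reaction's barrier is 5.1 kcal/mol. The calculation on this reaction itself puts the barrier at 4.8 kcal/mol. Among the card's barriers this one lies at the lower edge of the span that holds eight of ten, within 0.1 kcal/mol of that end. The estimate came out 0.3 kcal/mol too high, a miss smaller than the card's mean error of 0.4 kcal/mol. At the saddle point, eight of ten of the card's reactions show C1-O7 at 2.28 Å to 2.31 Å; estimate 2.30 Å, calculation 2.33 Å.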